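What has to change in `C=[CH:3][C:7]1(N)O[CH:9]1[CH3:5]>>C=[C:3]=[C:7](N)O[CH:9]=[CH2:5].[H][H]`, and what barrier does the calculation give for it?

One bond has to form, H3-H5, and three have to break: C5-H5, C7-C9 and C3-H3. Steps of two public data sets, computed anew, with the same pattern of forming, breaking and order-changing bonds between the same elements make up its class.

Take the reactant, `C=[CH:3][C:7]1(N)O[CH:9]1[CH3:5]`, piece by piece. It is an epoxide: a three-membered ring of C7, C9 and one oxygen. Beyond the ring, C7 carries an amino group and a vinyl group attached through C3. C3 bears H3 and is doubly bonded to a terminal methylene carbon that has no label. C9 bears one hydrogen of its own and a methyl group, whose carbon is C5, and H5 is one of the three hydrogens on C5.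

The two hydrogens that leave therefore stand on different carbons: H3 on the vinyl carbon C3, H5 on the methyl carbon C5. Along the drawn skeleton, C7 and C9 lie between those two carbons, and C7-C9 is the ring bond that breaks. The oxygen keeps its bonds to C7 and C9, and the amino group stays on C7. With C7-C9 broken, the oxygen is the one link left between C7 and C9.

At the saddle point the reacting atoms form a ring of six atoms: C3, H3, H5, C5, C9 and C7.

Two molecules come out. H3 and H5 leave as `[H][H]`, and the rest is the open chain `C=[C:3]=[C:7](N)O[CH:9]=[CH2:5]`. C7-C3 rises to a double bond, so C3 now stands between two double bonds, an allene unit whose end C7 bears the amino group and the oxygen. C9-C5 rises to a double bond, so the oxygen now bears a vinyl group.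

Gas phase, electronic energies, barriers from the minimum at the reactant end of the path; the geometries come from B3LYP-D3(BJ)/def2-SVP. 83.3 kcal/mol at B3LYP/def2-SVP, 81.7 kcal/mol at B3LYP-D3(BJ)/def2-SVP: this step's barrier moves by -1.6 kcal/mol between the two. For that change the class's median is -1.8 kcal/mol over 35 steps computed alike; eight of ten lie between -2.5 kcal/mol and -1.2 kcal/mol; this step lies inside that span. In eight of ten or more of these steps the class's median, added to the barrier at B3LYP/def2-SVP, gave the barrier at B3LYP-D3(BJ)/def2-SVP to within 0.7 kcal/mol: on a next step of the class computed alike allow for that much. On this step itself 83.3 kcal/mol with the median added gives 81.5 kcal/mol, 0.2 kcal/mol from the 81.7 kcal/mol at B3LYP-D3(BJ)/def2-SVP: within that allowance; taken as it is, the barrier at B3LYP/def2-SVP misses that at B3LYP-D3(BJ)/def2-SVP by 1.6 kcal/mol; this step is itself among the 35 steps counted. This step's barrier is better taken from ωB97M-V/def2-TZVP, which on the same geometries gives 94.2 kcal/mol.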